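Bonds to account for in `C[C:3]#[N+:1][N-:6]/[C:2](C)=[N:7]/c1cc(F)cc(F)c1>>C[c:3]1[n:1][n:6][c:2](C)[n:7]1-c1cc(F)cc(F)c1`: C3-N7 forms, N6-C2 gains double-bond character, and C3-N1 and C2-N7 go down in bond order. Nothing on that list breaks outright, so the one new connection is C3-N7.

Reactant, atom by atom. C3 carries a methyl group and is drawn triple-bonded to N1. N1 has the formal plus charge and a single bond to N6, which has the formal minus charge. N6 has a single bond to C2; C2 carries the second methyl group and is drawn double-bonded to N7; N7 carries the difluorophenyl group, with one fluorine on each meta position.

So the reactant is an open chain of C3, N1, N6, C2 and N7, and the two ends of that chain are C3 and N7. Joining them closes a five-membered ring of three nitrogens and two carbons, a triazole.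

What has to happen along the rest of the chain? Take a Kekulé drawing of the product: C3-N1 and N6-C2 are double bonds, C2-N7 and C3-N7 are single bonds, and the nitrogen-nitrogen bond is drawn single on both sides. Read against the reactant, C3-N1 goes from triple to double, N6-C2 rises to a double bond, and C2-N7 drops to a single bond. The formal charges on N1 and N6 are gone, and the product is neutral at every atom. The two methyl groups stay on C3 and C2, and the difluorophenyl group stays on N7. Note to self: the aryl ring has no bond on the list of changes, and its fluorines stay where they are.

How high is the barrier to closing C3-N7?

Energies are electronic, at B3LYP-D3(BJ)/def2-SVP; the barrier is counted from the minimum at the reactant end of the path; each number in a solvent rests on single points at the gas-phase geometries and is set against the gas phase; 0.5 kcal/mol or less counts as about the same. The calculation finds a barrier of 5.4 kcal/mol in the gas phase. In acetonitrile the conductor-like model raises the barrier by 0.9 kcal/mol and SMD raises it by 1.0 kcal/mol. In toluene the conductor-like model raises the barrier by 0.5 kcal/mol and SMD raises it by 0.6 kcal/mol: the first counts as about the same as in the gas phase. Acetonitrile and toluene leave the barrier about where the other does, 0.4 kcal/mol apart, both in the conductor-like model. C3 and N7 are the two atoms that the new bond joins. By charge is meant the IAO charge. The labelled atoms are the chain C3, N1, N6, C2 and N7 as drawn: C3-N7 forms between its ends, and N6-C2, C3-N1 and C2-N7 change bond order. Signs aside, the labelled atoms bear about as much charge at the transition state as at the reactant end of the path. Of every 100 steps computed alike whose labelled atoms bear about as much charge, signs aside, at the transition state, acetonitrile in the conductor-like model lowers the barrier in 46, leaves it about the same in 36 and raises it in 18: this step is one of the 18 with the higher barrier; in SMD acetonitrile raises this step's barrier.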